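`O=[C:5]=[CH:2]F.CC(C)[CH:3]=[O:8]`

Two new bonds have to be made here: C2-C3 forms, joining the two molecules at carbon, and C5-O8 forms, joining them at oxygen. Two double bonds change in the same step: C2-C5 drops to a single bond, and C3-O8 drops to a single bond. The whole change on one line is `O=[C:5]=[CH:2]F.CC(C)[CH:3]=[O:8]>>CC(C)[C@H:3]1[C@H:2](F)[C:5](=O)[O:8]1`.

One starting material is fluoroketene, `O=[C:5]=[CH:2]F`. Read along its chain: an oxygen doubly bound to C5, then C5 bound to C2, and C2 carrying one hydrogen and one fluorine. C5 has no substituent of its own. The other starting material is isobutyraldehyde, `CC(C)[CH:3]=[O:8]`. C3 is its aldehyde carbon, and it bears one hydrogen and an isopropyl group, so the branching carbon with its two methyl groups stands right next to a reacting atom. O8 is the aldehyde oxygen and carries nothing else. Four atoms do the work, two from each molecule: C2 and C5 from the fluoroketene, C3 and O8 from the aldehyde.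

The product is `CC(C)[C@H:3]1[C@H:2](F)[C:5](=O)[O:8]1`. It is a lactone with a ring of four atoms, and the ester group is part of that ring. Walking round from the ring oxygen, the atoms run O8, C3, C2, C5 and back to O8. The fluorine ends up on C2, which keeps its hydrogen and stands between C3 and C5. The isopropyl group ends up on C3, which also keeps its hydrogen and is the ring carbon attached to O8. C5 is now the carbonyl carbon of the lactone, and the oxygen it brought from the fluoroketene stands outside the ring. Fluorine and isopropyl therefore sit on neighbouring ring carbons, and C2 and C3 are both stereocentres, drawn with a defined configuration. Every atom of both starting materials is still present in the product.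

30 reactions that we have computed ourselves make up a card of this reaction's class: each, as drawn, a [2+2] cycloaddition of a ketene with a carbonyl compound to a beta-lactone, each with a path that joins its two ends; all of them pair a monosubstituted ketene with an aliphatic aldehyde, and have 7 to 9 non-hydrogen atoms in all. At ωB97M-V/def2-TZVP//B3LYP-D3(BJ)/def2-SVP in the gas phase, all energies are electronic; a barrier counts from the separated molecules. From 11.7 kcal/mol to 23.1 kcal/mol run the middle eight tenths of the card's barriers; the median of all is 18.2 kcal/mol. Tried on its own members, each left out in turn, the median of the others misses the calculated barrier by 3.0 kcal/mol on the mean; 50% of these estimates lie within two kcal/mol. This reaction's own estimate, made without it, is 18.3 kcal/mol. The barrier from the calculation itself is 11.3 kcal/mol. Among the card's barriers this one lies under the lower end of the span that holds eight of ten. The estimate came out 7.0 kcal/mol too high, a miss larger than the card's mean error of 3.0 kcal/mol. At the saddle point, C2-C3: between 2.32 Å and 2.46 Å in eight of ten of the card's reactions, 2.39 Å by the card's estimate, 2.46 Å in the calculation; C5-O8: between 1.59 Å and 1.80 Å in eight of ten of the card's reactions, 1.73 Å by the card's estimate, 1.78 Å in the calculation. Judged by how far the bond changes have come, the transition state is early.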